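At first sight the forecaster thought that this would be a hard step. What exactly is on the page? The step as drawn is `[OH:9][N:1]=[CH2:2].C=[CH:6][C:8](N)=O>>N[CH:8]=O.C=[CH:6][N+:1]([O-:9])=[CH2:2]`. Here partner A is `[CH2:2]=[N:1][OH:9]`, which bears N1, C2, H9 and O9, and partner B is `C=[CH:6][C:8](N)=O`, which bears C6 and C8. Which bonds are at stake? C6-N1 forms and C8-H9 forms, while C8-C6 breaks and O9-H9 breaks. C8 keeps its oxygen and its amino group. In the product, N1 carries a formal positive charge and O9 a formal negative one.

What could be argued from that alone? The forecaster reasoned that C8-C6 joins two trigonal carbons and should be strong. It reasoned, mistakenly, that a hydrogen delivered to C8 would have to arrive with hydridic character, and that the hydroxyl on O9 should therefore be poorly suited to supply it; in the step as drawn, the hydrogen formally moves as a proton. It judged that turning N1 into a positively charged centre beside an oxide on O9 would cost energy. The forecaster argued that neither the amino group on C8 nor the vinyl group should offset the cost of cleaving C8-C6. The forecaster expected the products to lie well above the starting complex, and it reasoned that the saddle point should therefore resemble them. The forecaster concluded that the transition state would be late, with C8-C6 stretched beyond bonding distance and O9-H9 substantially lengthened.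

Each of those claims needs a number, and the height of the climb is the thing to pin down. What follows is electronic energy at ωB97M-V/def2-TZVP on geometries from B3LYP-D3(BJ)/def2-SVP in the gas phase wherever nothing else is named, with each barrier counted from the complex of the two partners. Where does the cost fall between the two partners? The 9.4 kcal/mol of electronic energy to distort partner A, the 79.5 kcal/mol of electronic energy to distort partner B and the electronic interaction energy of -22.3 kcal/mol between them add up to the barrier of 66.6 kcal/mol in electronic energy above the separated molecules at B3LYP-D3(BJ)/def2-SVP in the gas phase. And the step itself? The calculation places it at a barrier in electronic energy above the complex of the two partners at ωB97M-V/def2-TZVP//B3LYP-D3(BJ)/def2-SVP in the gas phase that comes to 83.7 kcal/mol. The blind forecast of 58.0 kcal/mol for the barrier in electronic energy above the complex of the two partners at ωB97M-V/def2-TZVP//B3LYP-D3(BJ)/def2-SVP in the gas phase was 25.7 kcal/mol too low.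

What of the two ends of the path? The computed value is a reaction energy in electronic energy between the minima at the two ends of the path at ωB97M-V/def2-TZVP//B3LYP-D3(BJ)/def2-SVP in the gas phase that comes to 20.6 kcal/mol. Does the climb come in stages? The path has a single stage.

Now the geometry, bond by bond. The carbon-carbon bond under attack shows C8-C6 measuring 1.49 Å at the reactant end of the path and C8-C6 measuring 2.05 Å at the transition state. The forecast of 2.15 Å for C8-C6 was 0.10 Å too long, which counts as a hit.

Next, the hydroxyl that gives up its hydrogen. The optimised structures have O9-H9 measuring 0.99 Å at the reactant end of the path and O9-H9 measuring 1.05 Å at the transition state. The forecast of 1.30 Å for O9-H9 was 0.25 Å too long.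

And the two new bonds? For the hydrogen, the path has C8-H9 measuring 1.68 Å and C8-H9 measuring 1.12 Å at the product end of the path. For the nitrogen, it has C6-N1 measuring 1.50 Å at the transition state and C6-N1 measuring 1.45 Å at the product end of the path.

Lengths are one measure, and the look of the saddle point asks for another. The charges are IAO charges and the bond orders are of Wiberg's kind, in the IAO basis, at B3LYP-D3(BJ)/def2-SVP. Which frontier pairing lies closer in energy? The gap from the HOMO of partner A to the LUMO of partner B at B3LYP-D3(BJ)/def2-SVP, 6.3 eV, is smaller than the gap from the HOMO of partner B to the LUMO of partner A at B3LYP-D3(BJ)/def2-SVP, 6.7 eV. Does charge pass between the molecules on the way up? At the saddle point, partner A has given up 0.44 e of charge at the transition state, and partner B has taken up 0.44 e of charge at the transition state.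

How far has each bond come by then? For the two heavy-atom bonds, C6-N1 has covered 90% of the way to its product bond order at the transition state, and C8-C6 has covered 60% of the way to its product bond order. For the two bonds to the hydrogen, C8-H9 has covered 22% of the way to its product bond order, and O9-H9 has covered 15% of the way to its product bond order. On average the four forming and breaking bonds stand at 47% of their change in bond order. The four bonds show a synchronicity of 0.59 at the transition state. The blind forecast that the transition state would be late does not hold: this is a central transition state.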